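What does this amino ketone do when it splits into two molecules, and how far does the barrier of that step depend on the calculation behind it?

The groups can be read straight off the drawing, `C[C:7](=O)[CH:5](CN)[CH3:8]>>C[CH:7]=O.NC[CH:5]=[CH2:8]`: on the left, C7 is a ketone carbon bearing the oxygen and a methyl group, and it is bonded to C5. C5 is a methine carbon with one hydrogen, and it bears C8 and an aminomethyl group, so the amino nitrogen stands one carbon away from C5. C8 is a methyl carbon, and H8 is one of its three hydrogens. In this step a carbon-hydrogen bond forms, a carbon-carbon bond breaks, a carbon-hydrogen bond breaks and a carbon-carbon single bond becomes a double bond; the steps of its class, steps that start from one molecule, taken from two public data sets and computed anew, all share this pattern of bonds between the same elements. The class takes in which changing bonds share an atom and leaves out all else in a structure; in size the members go up to 10 non-hydrogen atoms.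

Take the named atoms in turn. C8-H8 breaks and C7-H8 forms, and C5-C7 breaks, which parts the molecule into two. At the saddle point the reacting atoms C5, C7, C8 and H8 form a ring of four atoms. One product is acetaldehyde, in which C7 now bears the former H8. The other is allylamine, in which C5-C8 has become a double bond, with C5 bearing the aminomethyl group and C8 a methylene end.

Electronic energies in the gas phase, barriers from the minimum at the reactant end of the path; both levels on geometries from B3LYP-D3(BJ)/def2-SVP. From B3LYP-D3(BJ)/def2-SVP to ωB97M-V/def2-TZVP this step's barrier goes from 83.2 kcal/mol to 84.9 kcal/mol: by +1.7 kcal/mol. Among the 309 steps of its class computed alike the median move is +2.7 kcal/mol; between +0.1 kcal/mol and +5.4 kcal/mol lie eight of ten: this step lies inside that span. Take the barrier at B3LYP-D3(BJ)/def2-SVP of a next step computed alike and add the median of its class; the barrier at ωB97M-V/def2-TZVP should lie within 2.7 kcal/mol of that: eight of ten or more of the counted steps lay inside. If nothing is added, this step's barrier at B3LYP-D3(BJ)/def2-SVP is 1.7 kcal/mol off the one at ωB97M-V/def2-TZVP; with the median added the sum reads 85.9 kcal/mol and misses by 1.0 kcal/mol: within the allowance. The 309 steps counted include this step.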